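The 3-furyl member: `c1cc([C@@H:2]2[CH:8]=[CH:3][CH2:6][N:7]=[N:9]2)co1>>c1cc(/[CH:2]=[CH:8]\[CH:3]=[CH2:6])co1.[N:9]#[N:7]`

The 3-methoxyphenyl member: `COc1cccc([C@H:2]2[CH:8]=[CH:3][CH2:6][N:7]=[N:9]2)c1>>COc1cccc(/[CH:2]=[CH:8]\[CH:3]=[CH2:6])c1.[N:7]#[N:9]`

The pair shown is made of two reactions of a single class: each time, from left to right as drawn, a retro-Diels-Alder loss of dinitrogen from a 3,6-dihydropyridazine to a diene.

One change separates the two structures: the group on C2 is a 3-furyl ring in the 3-furyl member and a 3-methoxyphenyl ring in the 3-methoxyphenyl member. The left-hand side of each reaction is one molecule, a six-membered ring of C2, C8, C3, C6, N7 and N9, with double bonds at C8-C3 and N7-N9. The right-hand side of each is two molecules: dinitrogen, made of N7 and N9, and an open chain running C2, C8, C3, C6. C2-N9 breaks and C6-N7 breaks, so the ring is gone. C2-C8 rises to a double bond, C3-C6 rises to a double bond, C8-C3 drops to a single bond, and N7-N9 rises to a triple bond. On the left-hand side, the group sits directly on C2, an atom whose bonds change, joined through one of its ring carbons. On the right-hand side, it sits on the same atom, now one end of the diene; C6 is the methylene end. In the 3-methoxyphenyl member, the methoxy group stands meta to the ring carbon joined to C2.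

Structures are not part of the comparison: reactants and products are those optimised at B3LYP-D3(BJ)/def2-SVP for both levels; a difference of 1.0 kcal/mol or less is too close to call; above that, the lower reaction energy is the more negative or less positive one; right-hand side less left-hand side, taken between the separate, relaxed molecules of the two sides: that is either member's reaction energy; the reaction energies compared are electronic ones, for the gas phase.

At B3LYP-D3(BJ)/def2-SVP, -36.5 kcal/mol is computed as the reaction energy of the 3-furyl member, -34.7 kcal/mol as that of the 3-methoxyphenyl member: a difference of 1.8 kcal/mol, and the 3-furyl member lies lower.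

At ωB97M-V/def2-TZVP the 3-furyl member shows a reaction energy of -39.5 kcal/mol, the 3-methoxyphenyl member one of -38.3 kcal/mol, so that the 3-furyl member lies 1.2 kcal/mol lower.

On paper, the 3-methoxyphenyl member's reaction forwards and the 3-furyl member's backwards add up to an exchange, whose energy is the 3-methoxyphenyl member's reaction energy less the 3-furyl member's.

The shifts from B3LYP-D3(BJ)/def2-SVP to ωB97M-V/def2-TZVP are -3.0 kcal/mol (the 3-furyl member) and -3.6 kcal/mol (the 3-methoxyphenyl member); the difference between the two changes by 0.6 kcal/mol, from +1.8 kcal/mol to +1.2 kcal/mol.

In this class, where 315 pairs of 253 reactions are counted, the median shift of a reaction energy is 4.5 kcal/mol in size, the median change of a difference 0.5 kcal/mol; eight in ten differences change by 1.2 kcal/mol or less; of 240 pairs with a lower member at B3LYP-D3(BJ)/def2-SVP, that member is still the lower at ωB97M-V/def2-TZVP in 201, the other one in none, and the call is too close in 39; the pairs counted for the class include this pair.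

For one more pair from the class, the difference at B3LYP-D3(BJ)/def2-SVP serves as the estimate at ωB97M-V/def2-TZVP, to within 1.2 kcal/mol eight times out of ten; in 201 of the 240 ranked pairs the lower member stays the same; single reaction energies are shifted at least twice as much, 4.5 kcal/mol against 0.5 kcal/mol in the median; the 1.2 kcal/mol reflects how the differences scatter, not how accurate either level is.

Held against that rule, this pair's difference changes by 0.6 kcal/mol, within the rule's 1.2 kcal/mol; at B3LYP-D3(BJ)/def2-SVP as at ωB97M-V/def2-TZVP, the lower reaction energy belongs to the 3-furyl member.

How often such an estimate holds was counted on some computed cases of the class; for further cases it may hold less often.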